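I start with the ring of four reacting atoms at the saddle point of `C/[C:3](N)=[C:7](/N)[CH:8]=[C:1](N)N>>C[C@@:3]1(N)[C:1](N)(N)[CH:8]=[C:7]1N`. Its members are C1, C8, C7 and C3. C1 carries two amino groups. C3 carries an amino group and a methyl group. C7 carries an amino group, and C8 carries a hydrogen. Now I read the drawing from left to right. C1-C3 is the new bond. C7-C3 drops to a single bond. C7-C8 rises to a double bond. C1-C8 drops to a single bond. So the open chain closes. The drawn product has a four-membered ring, with its double bond between C7 and C8.

That settles the bonds. Now the energies. The saddle point and the minima on both sides were optimised at B3LYP-D3(BJ)/def2-SVP in gas phase. I keep those structures. Every other level here is a single point on them. How high is the climb from the open chain at each level? How far does the number differ from one level to the next? What does the dispersion term contribute? How far apart do the two ends of the path lie? I leave these open and take them in turn.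

Unless something else is named, an energy here is an electronic energy at B3LYP-D3(BJ)/def2-SVP in the gas phase, and a barrier is counted from the minimum at the reactant end of the path. I take the shifts before the barriers. I begin with the dispersion term. At B3LYP-D3(BJ)/def2-SVP, in electronic energy, the D3(BJ) dispersion term lowers the barrier, counted from the minimum at the reactant end of the path, by 1.2 kcal/mol. Now I go to the next level on my list. Going from B3LYP-D3(BJ)/def2-SVP to M06-2X/def2-TZVP//B3LYP-D3(BJ)/def2-SVP, in electronic energy in the gas phase, raises the barrier, counted from the minimum at the reactant end of the path, by 2.5 kcal/mol. One more level remains. Going from B3LYP-D3(BJ)/def2-SVP to ωB97M-V/def2-TZVP//B3LYP-D3(BJ)/def2-SVP, in electronic energy in the gas phase, moves the barrier, counted from the minimum at the reactant end of the path, by 0.8 kcal/mol, which counts as about the same.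

With the shifts written down, I turn to the barriers themselves. I start where the structures were found. The calculation gives a barrier of 36.0 kcal/mol in electronic energy above the minimum at the reactant end of the path at B3LYP-D3(BJ)/def2-SVP in the gas phase. Next comes a barrier of 37.2 kcal/mol in electronic energy above the minimum at the reactant end of the path at B3LYP/def2-SVP//B3LYP-D3(BJ)/def2-SVP in the gas phase. After that I write down a barrier of 38.5 kcal/mol in electronic energy above the minimum at the reactant end of the path at M06-2X/def2-TZVP//B3LYP-D3(BJ)/def2-SVP in the gas phase. I end this list with a barrier of 36.8 kcal/mol in electronic energy above the minimum at the reactant end of the path at ωB97M-V/def2-TZVP//B3LYP-D3(BJ)/def2-SVP in the gas phase.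

One question remains: how far apart do the two ends of the path lie? The drawn product holds a ring, and the drawn reactant holds none. I keep the same order of levels as before. I begin with a 16.2 kcal/mol reaction energy in electronic energy between the minima at the two ends of the path at B3LYP-D3(BJ)/def2-SVP in the gas phase. Then I note a 17.0 kcal/mol reaction energy in electronic energy between the minima at the two ends of the path at B3LYP/def2-SVP//B3LYP-D3(BJ)/def2-SVP in the gas phase. Next stands a 13.5 kcal/mol reaction energy in electronic energy between the minima at the two ends of the path at M06-2X/def2-TZVP//B3LYP-D3(BJ)/def2-SVP in the gas phase. My final entry for this step is a 10.5 kcal/mol reaction energy in electronic energy between the minima at the two ends of the path at ωB97M-V/def2-TZVP//B3LYP-D3(BJ)/def2-SVP in the gas phase.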